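Read as drawn, the ylide `C/[N+:7]([CH2-:9])=[CH:1]/C` carries its groups unevenly. C1 bears a methyl group and one hydrogen and is double-bonded to N7, N7 bears a methyl group and the formal positive charge, and C9 is a bare methylene end with the formal negative charge. The alkyne `COC(=O)C[C:5]#[CH:4]` has two unlike ends as well. C4 bears only a hydrogen, whereas C5 bears a methylene carbon that leads on to the methyl ester group, and that methylene carbon parts the ester group from the triple bond.

The ends of the ylide can meet the ends of the alkyne in two orientations, and each closes a ring of five atoms. One orientation is `C/[N+:7]([CH2-:9])=[CH:1]/C.COC(=O)C[C:5]#[CH:4]>>COC(=O)C[C:5]1=[CH:4][C@@H:1](C)[N:7](C)[CH2:9]1`: C1-C4 and C9-C5 form, giving `COC(=O)CC1=C[C@@H](C)N(C)C1`. The other is `C/[N+:7]([CH2-:9])=[CH:1]/C.COC(=O)C[C:5]#[CH:4]>>COC(=O)C[C:5]1=[CH:4][CH2:9][N:7](C)[C@@H:1]1C`: C1-C5 and C9-C4 form, giving `COC(=O)C[C:5]1=[CH:4][CH2:9][N:7](C)[C@@H:1]1C`, in which the methyl-bearing C1 is joined directly to the carbon that bears the ester arm. These go by the names the substituted carbon at unsubstituted carbon path, for the one that brings C1 to C4, and the substituted carbon at substituted carbon path, for the one that brings C1 to C5. In both, C1-N7 drops to a single bond. The drawings fix which atoms may join, and they leave open how the two orientations compare in energy.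

The forecaster reasoned that the saturated carbon next to C5 would leave the alkyne only weakly polarized. It argued that joining C1 to C5 would set the methyl group and the ester-bearing arm across one forming bond. The forecaster reasoned that the methyl group would raise the occupied-orbital coefficient at C1, and that the alkyl arm on C5 would push the empty-orbital coefficient onto C4, but this is probably mistaken: in the usual picture, alkyl donors would shift the occupied orbital toward C9 and the empty one, if at all, toward C5. The forecaster expected that the path forming C1-C4 and C9-C5 would have the lower barrier.

The level is ωB97M-V/def2-TZVP//B3LYP-D3(BJ)/def2-SVP in the gas phase, the energies are given in electronic energy and a barrier is counted from the separated molecules, unless something else is named. On the two barriers, the blind forecast that the substituted carbon at unsubstituted carbon path would have the lower barrier does not hold: the barrier in electronic energy above the separated molecules at ωB97M-V/def2-TZVP//B3LYP-D3(BJ)/def2-SVP in the gas phase on the substituted carbon at unsubstituted carbon path, -0.1 kcal/mol, and that on the substituted carbon at substituted carbon path, -0.7 kcal/mol, are about the same. The barrier in electronic energy above the separated molecules at ωB97M-V/def2-TZVP//B3LYP-D3(BJ)/def2-SVP in the gas phase of the substituted carbon at substituted carbon path and that of the substituted carbon at unsubstituted carbon path lie 0.6 kcal/mol apart, which counts as about the same. The substituted carbon at substituted carbon path and the substituted carbon at unsubstituted carbon path lie too close to name a winner.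

The next question is how far each pair of forming bonds has come in its ring of five reacting atoms. By bond order is meant the Wiberg bond order in the IAO basis, at B3LYP-D3(BJ)/def2-SVP. Beginning with the orientation that joins C1 to C4, C1-C4 stands at 21% of its change in bond order at the transition state of the substituted carbon at unsubstituted carbon path, and C9-C5 stands at 20% of its change in bond order. C1-C4 and C9-C5 are about equally far along at the transition state of the substituted carbon at unsubstituted carbon path. Turning to the orientation that joins C1 to C5, C1-C5 stands at 19% of its change in bond order at the transition state of the substituted carbon at substituted carbon path, and C9-C4 stands at 22% of its change in bond order. C9-C4 and C1-C5 are about equally far along at the transition state of the substituted carbon at substituted carbon path. On the position of these saddle points along the path, the transition state is early in both paths. The two paths are about the same in the mean share of their change in bond order that the two forming bonds have made and the synchronicity, all at the transition state.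

The two products are constitutional isomers, each a five-membered ring that keeps a double bond between C4 and C5. Across the whole step, the reaction energy in electronic energy between the separate, relaxed molecules of the two sides at ωB97M-V/def2-TZVP//B3LYP-D3(BJ)/def2-SVP in the gas phase on the substituted carbon at unsubstituted carbon path, -87.2 kcal/mol, and that on the substituted carbon at substituted carbon path, -87.5 kcal/mol, are about the same. The same two transition states appear in a second pair of barriers: the barrier in electronic energy above the separated molecules at B3LYP-D3(BJ)/def2-SVP in the gas phase on the substituted carbon at unsubstituted carbon path, -3.2 kcal/mol, and that on the substituted carbon at substituted carbon path, -4.0 kcal/mol, are about the same.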